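Look at the ring as drawn, `O=[S@@:9]1[CH2:3][C:6](F)=[CH:8][CH2:4][O:1]1`. It has six members: S9, C3, C6, C8, C4 and O1. S9 carries an oxygen outside the ring and is joined to the methylene C3 on one side and to O1 on the other. C6 bears the fluorine and is double-bonded to C8, and the methylene C4 links C8 to O1. What must happen to reach `O=[S:9]=[O:1]` and `[CH2:4]=[CH:8][C:6](=[CH2:3])F`? C3-S9 breaks and C4-O1 breaks. C3-C6 rises to a double bond, C8-C4 rises to a double bond, O1-S9 rises to a double bond, and C6-C8 drops to a single bond. At the transition state the reacting atoms form a ring of six, and its shape is endo.

How high would you put the climb with no computer at hand? The forecaster reasoned that rings of this kind should give up their sulfur-oxygen fragment easily. It reasoned that the fluorine on C6 should change the barrier only slightly. For the reaction energy, the forecaster thought that the new sulfur-oxygen pi bond and the conjugation of the diene would make up for the two lost sigma bonds almost completely, so that the products should lie somewhat above the ring.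

Before any number, one term needs a word. What does the treatment of low modes after Grimme do? It places the entropy of each vibration between that of a harmonic oscillator and that of a free rotor, nearer the rotor the softer the vibration, while the vibrational ground-level term and the heat content stay harmonic.

Now you need a convention: the level is ωB97M-V/def2-TZVP//B3LYP-D3(BJ)/def2-SVP in the gas phase and the energies are given in electronic energy, unless something else is named; a barrier is counted from the reactant at its lowest located minimum. For the saddle point the calculation gives a 23.5 kcal/mol barrier in electronic energy above the reactant at its lowest located minimum at ωB97M-V/def2-TZVP//B3LYP-D3(BJ)/def2-SVP in the gas phase. On the height of that climb, the blind forecast of 20.0 kcal/mol for the barrier in electronic energy above the reactant at its lowest located minimum at ωB97M-V/def2-TZVP//B3LYP-D3(BJ)/def2-SVP in the gas phase came out 3.5 kcal/mol too low. The two sides are separated by a 7.6 kcal/mol reaction energy in electronic energy between the separate, relaxed molecules of the two sides at ωB97M-V/def2-TZVP//B3LYP-D3(BJ)/def2-SVP in the gas phase. The blind forecast of 6.0 kcal/mol for the reaction energy in electronic energy between the separate, relaxed molecules of the two sides at ωB97M-V/def2-TZVP//B3LYP-D3(BJ)/def2-SVP in the gas phase came out 1.6 kcal/mol too low, which counts as a hit.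

Is that the only barrier you can quote for this saddle point? Walk with me through the ways of counting it. With the vibrational ground level counted you have a 21.6 kcal/mol barrier in electronic energy with zero-point energy above the reactant at its lowest located minimum at ωB97M-V/def2-TZVP//B3LYP-D3(BJ)/def2-SVP in the gas phase. Next comes a 21.8 kcal/mol barrier in enthalpy above the reactant at its lowest located minimum at ωB97M-V/def2-TZVP//B3LYP-D3(BJ)/def2-SVP in the gas phase. Then you reach a 21.5 kcal/mol barrier in free energy (harmonic, 1 atm) above the reactant at its lowest located minimum at ωB97M-V/def2-TZVP//B3LYP-D3(BJ)/def2-SVP in the gas phase. With the soft vibrations treated after Grimme, going from electronic energy to free energy (low modes after Grimme, 1 atm) at B3LYP-D3(BJ)/def2-SVP in the gas phase lowers the barrier, counted from the reactant at its lowest located minimum, by 2.1 kcal/mol. In the other standard state you quote a 21.4 kcal/mol barrier in free energy (low modes after Grimme, 1 M) above the reactant at its lowest located minimum at ωB97M-V/def2-TZVP//B3LYP-D3(BJ)/def2-SVP in the gas phase.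

And what of other levels on the same geometries? Side by side, on the geometries optimised at B3LYP-D3(BJ)/def2-SVP, the saddle point's and those of the minima on both sides, the barrier in electronic energy above the reactant at its lowest located minimum in the gas phase comes to 19.7 kcal/mol at B3LYP-D3(BJ)/def2-SVP, 15.1 kcal/mol at B3LYP-D3(BJ)/def2-TZVP, 26.4 kcal/mol at M06-2X/6-311+G(d,p), 24.9 kcal/mol at PBE0-D3(BJ)/def2-SVP and 23.5 kcal/mol at ωB97M-V/def2-TZVP. Against the geometry's own level, in electronic energy in the gas phase, the change from B3LYP-D3(BJ)/def2-SVP to B3LYP-D3(BJ)/def2-TZVP//B3LYP-D3(BJ)/def2-SVP lowers the barrier, counted from the reactant at its lowest located minimum, by 4.6 kcal/mol. With another functional, in electronic energy in the gas phase, the change from B3LYP-D3(BJ)/def2-SVP to M06-2X/6-311+G(d,p)//B3LYP-D3(BJ)/def2-SVP raises the barrier, counted from the reactant at its lowest located minimum, by 6.7 kcal/mol. Finally, in electronic energy in the gas phase, the change from B3LYP-D3(BJ)/def2-SVP to PBE0-D3(BJ)/def2-SVP//B3LYP-D3(BJ)/def2-SVP raises the barrier, counted from the reactant at its lowest located minimum, by 5.2 kcal/mol.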